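`Brc1ccc([C:8](=[O:9])[N-:7][N+:6]#[C:1]c2ccccc2)cc1`

The question is which bonds change between which labelled atoms in this step, how high its barrier stands at each of two kinds of calculation, and what to allow for on a next step of the same class. A phenyl ring sits on C1, and a phenyl ring with a bromine atom para to its point of attachment sits on C8, in `Brc1ccc([C:8](=[O:9])[N-:7][N+:6]#[C:1]c2ccccc2)cc1>>Brc1ccc(-[c:8]2[o:9][c:1](-c3ccccc3)[n:6][n:7]2)cc1`. The step drawn here, read from left to right, is a ring closure of an N-acyl nitrile imine to a 1,3,4-oxadiazole. The reactant `[O:9]=[C:8]([N-:7][N+:6]#[C:1]c1ccccc1)c1ccc(Br)cc1` is one open-chain molecule, and read from end to end its chain runs O9, C8, N7, N6, C1. C8 is the carbonyl carbon, doubly bonded to O9. N7 is singly bonded to C8 and to N6 and bears the formal negative charge. N6 bears the formal positive charge and is triply bonded to C1. The two formal charges cancel, so the molecule as a whole is neutral. None of the chain atoms bears a hydrogen atom, so no hydrogen shifts in this step. The one bond that must form is C1-O9, and it joins the two ends of the chain. No bond breaks. C8-O9 drops to a single bond, N7-C8 rises to a double bond, and C1-N6 drops from a triple bond to a double bond in the structure as drawn. The nitrogen-nitrogen link is drawn single on both sides, and each aryl ring keeps its carbon-carbon link to the chain. The product `Brc1ccc(-c2nnc(-c3ccccc3)o2)cc1` holds a new five-membered oxadiazole ring of one oxygen, two nitrogens and two carbons, and it carries no formal charges.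

Counted from the reactant at its lowest located minimum: electronic energies, gas phase, geometries from B3LYP-D3(BJ)/def2-SVP throughout. The barrier of this step: 6.6 kcal/mol at B3LYP-D3(BJ)/def2-SVP; 5.3 kcal/mol at ωB97M-V/def2-TZVP; the move, -1.3 kcal/mol. Over 44 steps of the class, computed alike, that change has a median of -1.4 kcal/mol; its middle eight tenths run from -2.2 kcal/mol to -1.3 kcal/mol: this step lies at the upper edge of that span. A next step of this class computed alike: its barrier at B3LYP-D3(BJ)/def2-SVP plus the class's median, give or take 0.8 kcal/mol, is what to expect at ωB97M-V/def2-TZVP: it held in eight of ten or more of these steps. Held against this step: the sum, 5.2 kcal/mol, lies 0.1 kcal/mol from the barrier at ωB97M-V/def2-TZVP, 5.3 kcal/mol: inside the allowance.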